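`CC#[C-:2].Br[C:5](=[CH2:9])[CH:7]=[O:3]`

C2-C9 forms, and it is the one new bond of this step; none breaks. C9-C5 drops to a single bond, C5-C7 rises to a double bond and C7-O3 drops to a single bond. The partners are `[C-:2]#CC`, with its formal negative charge on C2, and `[CH2:9]=[C:5](Br)[CH:7]=[O:3]`, whose methylene end is C9. The step ends at `CC#[C:2][CH2:9]/[C:5](Br)=[CH:7]\[O-:3]`, with the formal charge on O3 and the bromine still on C5.

How high is the saddle point on this path, and does the answer depend on what one calls the barrier? A convention has to come first: unless something else is named, an energy here is an electronic energy at ωB97M-V/def2-TZVP on geometries from B3LYP-D3(BJ)/ma-def2-SVP (with p functions on hydrogen) in a conductor-like polarizable continuum model of dimethyl sulfoxide, and a barrier is counted from the complex of the two partners; the geometries were optimised in that medium too. On that footing the calculation finds a barrier in electronic energy above the complex of the two partners at ωB97M-V/def2-TZVP//B3LYP-D3(BJ)/ma-def2-SVP (with p functions on hydrogen) in a conductor-like polarizable continuum model of dimethyl sulfoxide that comes to 4.1 kcal/mol.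

What happens to that figure when the vibrations enter? Adding zero-point energy gives a barrier in electronic energy with zero-point energy above the complex of the two partners at ωB97M-V/def2-TZVP//B3LYP-D3(BJ)/ma-def2-SVP (with p functions on hydrogen) in a conductor-like polarizable continuum model of dimethyl sulfoxide that comes to 3.9 kcal/mol.

And with the thermal terms of enthalpy? The saddle point now stands at a barrier in enthalpy above the complex of the two partners at ωB97M-V/def2-TZVP//B3LYP-D3(BJ)/ma-def2-SVP (with p functions on hydrogen) in a conductor-like polarizable continuum model of dimethyl sulfoxide that comes to 3.5 kcal/mol. Going from electronic energy to enthalpy at B3LYP-D3(BJ)/ma-def2-SVP (with p functions on hydrogen) in a conductor-like polarizable continuum model of dimethyl sulfoxide moves the barrier, counted from the complex of the two partners, by 0.6 kcal/mol, which counts as about the same.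

Where does free energy place it? The harmonic treatment yields a barrier in free energy (harmonic, 1 atm) above the complex of the two partners at ωB97M-V/def2-TZVP//B3LYP-D3(BJ)/ma-def2-SVP (with p functions on hydrogen) in a conductor-like polarizable continuum model of dimethyl sulfoxide that comes to 4.0 kcal/mol. Going from electronic energy to free energy (harmonic, 1 atm) at B3LYP-D3(BJ)/ma-def2-SVP (with p functions on hydrogen) in a conductor-like polarizable continuum model of dimethyl sulfoxide moves the barrier, counted from the complex of the two partners, by 0.1 kcal/mol, which counts as about the same.

Does the handling of the low modes matter here? Treating them after Grimme produces a barrier in free energy (low modes after Grimme, 1 atm) above the complex of the two partners at ωB97M-V/def2-TZVP//B3LYP-D3(BJ)/ma-def2-SVP (with p functions on hydrogen) in a conductor-like polarizable continuum model of dimethyl sulfoxide that comes to 4.2 kcal/mol.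

One choice remains within free energy. The standard state of a free energy for dissolved species is the reference concentration to which every species is referred. Does changing it touch this step? The harmonic treatment now gives a barrier in free energy (harmonic, 1 M) above the complex of the two partners at ωB97M-V/def2-TZVP//B3LYP-D3(BJ)/ma-def2-SVP (with p functions on hydrogen) in a conductor-like polarizable continuum model of dimethyl sulfoxide that comes to 4.0 kcal/mol. With the low modes after Grimme, the calculation arrives at a barrier in free energy (low modes after Grimme, 1 M) above the complex of the two partners at ωB97M-V/def2-TZVP//B3LYP-D3(BJ)/ma-def2-SVP (with p functions on hydrogen) in a conductor-like polarizable continuum model of dimethyl sulfoxide that comes to 4.2 kcal/mol.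

The last question concerns the electronic energy itself: what do other levels give on the same optimised structures? The barrier in electronic energy above the complex of the two partners in a conductor-like polarizable continuum model of dimethyl sulfoxide, always with the saddle point and the minima on both sides as optimised at B3LYP-D3(BJ)/ma-def2-SVP (with p functions on hydrogen), comes to 3.2 kcal/mol at B3LYP-D3(BJ)/ma-def2-SVP (with p functions on hydrogen), 3.1 kcal/mol at B3LYP-D3(BJ)/def2-TZVP, 4.1 kcal/mol at M06-2X/def2-TZVP and 4.1 kcal/mol at ωB97M-V/def2-TZVP.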